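Which bonds have to be made and broken between the labelled atoms in the step `C=[N:2][C@H:3](C)[NH:1][CH:4]=O>>[H]/[N:1]=[CH:3]\C.C=[N:2][CH:4]=O`?

The steps classed with this one are steps that start from one molecule, taken from a public data set and computed anew; they share one pattern of bonds with it: a carbon-nitrogen bond forms, two carbon-nitrogen bonds break and a carbon-nitrogen single bond becomes a double bond. In the steps of one class the same bonds change and the same ones share an atom; the members have at most 10 non-hydrogen atoms.

The reactant, `C=[N:2][C@H:3](C)[NH:1][CH:4]=O`, is a single open chain. Its methylene end is doubly bonded to N2, and N2, which bears no hydrogen, is singly bonded to C3. C3 is a stereocentre: it carries a hydrogen, a methyl group, N2 and N1. N1 carries a hydrogen and the formyl carbon C4, and C4 carries a hydrogen and a doubly bonded oxygen.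

Four bonds change, all among these four atoms. C4-N2 forms and N1-C4 breaks, so the formyl carbon passes from N1 to N2. C3-N2 breaks and C3-N1 rises to a double bond, so the chain divides into two molecules. At the saddle point N1, C3, N2 and C4 make up a ring of four reacting atoms.

One product, `[H]/[N:1]=[CH:3]\C`, has a new double bond between N1 and C3: N1 now bears a hydrogen and C3, and C3, a stereocentre no more, bears a hydrogen and the methyl group beside N1. The other product, `C=[N:2][CH:4]=O`, has the new bond between N2 and C4: N2 now bears the methylene end and the formyl carbon.

B3LYP-D3(BJ)/def2-SVP for energies, geometries and harmonic frequencies alike, an ideal gas at 298.15 K and 1 atm; in this class one molecule passes through the saddle point, and barriers count from the minimum at the reactant end of the path. The Gibbs free energy of activation is the electronic barrier plus the changes in zero-point energy and thermal enthalpy, plus the entropy term, which is minus the temperature times the change in entropy. This step's barrier: 59.0 kcal/mol in electronic energy, 59.9 kcal/mol in free energy; the correction is +0.9 kcal/mol. 156 steps of the class are counted: their median correction is -1.9 kcal/mol, and four of five run from -3.6 kcal/mol to -0.6 kcal/mol; this step's correction lies over that range. An estimate for a further step of the class: its electronic barrier with 1.9 kcal/mol taken off, give or take 1.7 kcal/mol; at least four counted steps in five bear that out. Checked on this step itself: 57.1 kcal/mol from the rule, 59.9 kcal/mol from the calculation, a distance of 2.8 kcal/mol, outside the margin.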